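`N#Cc1cccc([C@H:6]2[CH:7]=[CH:4][CH2:2]2)c1`

Consider what the drawn structures place at the reacting atoms. The reactant is a cyclobutene with one substituent. Ring carbon C6 carries a hydrogen and an aryl group, and it is a stereocentre as drawn. The aryl group is a benzene ring with a cyano group meta to the point of attachment. The nitrogen of that cyano group is the sole heteroatom in the molecule, and the benzene ring lies between it and C6. The neighbours of C6 in the four-membered ring are C7 and the methylene carbon C2. C7 is joined to C4 by the one double bond of the ring, and C4 is bonded to C2, which completes the ring.

The reaction as drawn is `N#Cc1cccc([C@H:6]2[CH:7]=[CH:4][CH2:2]2)c1>>N#Cc1cccc(/[CH:6]=[CH:7]/[CH:4]=[CH2:2])c1`. Reading across the arrow, the formula stays the same and the ring is gone. C6-C2 breaks, and this is the one bond that is lost outright. No bond forms between carbons that were unbonded in the reactant. C6-C7 rises to a double bond, C4-C2 rises to a double bond, and C7-C4 drops to a single bond. The product is therefore an open chain of four carbons with two double bonds, attached to the aryl group through C6. The new double bond at C6-C7 is drawn trans, with the aryl group and C4 on opposite sides.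

The drawings settle which bonds change. How high the barrier to the opening stands is a question for the calculation.

Energies are electronic, at B3LYP-D3(BJ)/def2-SVP; the barrier is counted from the minimum at the reactant end of the path; each number in a solvent rests on single points at the gas-phase geometries and is set against the gas phase; 0.5 kcal/mol or less counts as about the same. The calculation gives a barrier of 27.9 kcal/mol in the gas phase for this ring opening. For acetonitrile, the conductor-like model lowers the barrier by 0.1 kcal/mol; SMD raises it by 0.4 kcal/mol: both count as about the same as in the gas phase. For toluene, the conductor-like model lowers the barrier by 0.1 kcal/mol; SMD raises it by 0.5 kcal/mol: both count as about the same as in the gas phase. Between the two solvents in the conductor-like model the barrier differs by 0.0 kcal/mol, which counts as about the same. Charges are IAO charges. The labelled atoms are the ring carbons of the reactant as drawn, C6, C7, C4 and C2, and the bonds that change at them are C6-C2, C6-C7, C4-C2 and C7-C4. The labelled atoms bear about as much charge, whatever its sign, at the transition state as at the reactant end of the path. Of every 100 steps computed alike whose labelled atoms bear about as much charge, signs aside, at the transition state, acetonitrile in the conductor-like model lowers the barrier in 48, leaves it about the same in 35 and raises it in 17: this step is one of the 35 with about the same barrier; in SMD acetonitrile leaves this step's barrier about the same.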